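Which bonds have to be made and broken in `C1CCC[C:4]([CH3:1])([N+:3](=[O:5])[O-:9])CC1>>C1CCC[C:4](=[CH2:1])CC1.[N:3](=[O:5])[OH:9]`? As drawn, from left to right, this step is a five-centre loss of nitrous acid from a nitroalkane. The new bond is H1-O9, and the two bonds that break are H1-C1 and C4-N3.

Where do these atoms sit in the reactant? The molecule is a saturated seven-membered carbon ring, and C4 is the ring atom that bears no hydrogen. Beyond its two ring neighbours, C4 carries the methyl carbon C1 and the nitro nitrogen N3. H1 is one of the three hydrogens on C1.

What does the nitro group bring to the reacting atoms? N3 has a formal positive charge, a double bond to O5 and a single bond to O9, and O9 has the formal negative charge. The atoms H1, C1, C4, N3 and O9 form an unbroken chain of five as drawn, with H1 and O9 at its two ends.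

What is new in the products? One molecule has become two. C1-C4 rises to a double bond, and C4 now bears a methylene end in methylenecycloheptane, a hydrocarbon free of nitrogen. The former H1 now stands on O9, and N3 carries O5 and O9 in neutral nitrous acid, with both formal charges gone.

One level throughout, B3LYP-D3(BJ)/def2-SVP, geometries and harmonic frequencies included; 298.15 K, an ideal gas at 1 atm; in this class one molecule passes through the saddle point; each barrier is taken from the reactant at its lowest located minimum. To the electronic barrier are added the changes in zero-point energy and thermal enthalpy and the entropy term, which is minus the temperature times the change in entropy. The electronic barrier of this step, 41.3 kcal/mol, becomes 35.9 kcal/mol in free energy: the correction amounts to -5.4 kcal/mol. The entropy term alone comes to -0.6 kcal/mol: a single molecule keeps its translation and nearly all its rotation on the way to the saddle point. With 94 of the class's steps counted the median correction is -5.3 kcal/mol; four in five range from -6.4 kcal/mol to -4.5 kcal/mol; the step told here lies inside that range. On a further step of the class take 5.3 kcal/mol off the electronic barrier and keep a margin of 1.1 kcal/mol: that held in at least four of five counted steps. For this step the median correction gives 36.0 kcal/mol, the computed barrier 35.9 kcal/mol: a gap of 0.1 kcal/mol, inside the margin.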